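The bonds that have to change can be read from the drawing `CC[C:3](CC)([CH2:4]C(F)F)[S@@:6](C)=[O:1]>>CC[C:3](CC)=[CH:4]C(F)F.C[S:6][OH:1]`: H4-O1 forms, H4-C4 breaks and C3-S6 breaks. One hydrogen passes from carbon to oxygen, and the sulfur parts from the carbon skeleton. C4-C3 rises to a double bond, and S6-O1 drops to a single bond. C3 carries its two ethyl groups on both sides of the arrow, C4 keeps the difluoromethyl group, and S6 keeps its methyl group and its oxygen. As drawn, from left to right, this step is a sulfoxide syn elimination.

How much does this cost? A sceptic asks at once where the structures came from, since every barrier belongs to a level. The saddle point and the minima on both sides were optimised at B3LYP-D3(BJ)/def2-SVP, and each other level here is a single point on those geometries. Three things have to be known. What barrier does the geometry's own level give? What do the other levels give for this same saddle point? How large is each shift, and which way does it go?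

One convention comes ahead of any energy: unless something else is named, barriers are counted from the reactant at its lowest located minimum and given in electronic energy, in the gas phase, at B3LYP-D3(BJ)/def2-SVP. For the structures' own level, the calculation has a barrier of 20.3 kcal/mol in electronic energy above the reactant at its lowest located minimum at B3LYP-D3(BJ)/def2-SVP in the gas phase.

Now take the dispersion term away and keep the basis set: on the same geometries the step comes out with a barrier of 18.7 kcal/mol in electronic energy above the reactant at its lowest located minimum at B3LYP/def2-SVP//B3LYP-D3(BJ)/def2-SVP in the gas phase. Restore the dispersion term and exchange the basis set, and the step shows a barrier of 23.5 kcal/mol in electronic energy above the reactant at its lowest located minimum at B3LYP-D3(BJ)/6-31G(d)//B3LYP-D3(BJ)/def2-SVP in the gas phase. A different functional and a different basis set at once bring a barrier of 25.7 kcal/mol in electronic energy above the reactant at its lowest located minimum at ωB97X-D/6-311+G(d,p)//B3LYP-D3(BJ)/def2-SVP in the gas phase.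

The barrier is one question, and the energy between the two ends of the step is another. On the left stands `CCC(CC)(CC(F)F)[S@@](C)=O`, on the right `CCC(=CC(F)F)CC` with `CSO`. What separates them? The structures' own level returns a reaction energy that comes to 12.6 kcal/mol in electronic energy between the separate, relaxed molecules of the two sides at B3LYP-D3(BJ)/def2-SVP in the gas phase. With the dispersion term taken away, the calculation has a reaction energy that comes to 1.8 kcal/mol in electronic energy between the separate, relaxed molecules of the two sides at B3LYP/def2-SVP//B3LYP-D3(BJ)/def2-SVP in the gas phase. The exchanged basis set gives a reaction energy that comes to 14.9 kcal/mol in electronic energy between the separate, relaxed molecules of the two sides at B3LYP-D3(BJ)/6-31G(d)//B3LYP-D3(BJ)/def2-SVP in the gas phase. The remaining level brings a reaction energy that comes to 9.6 kcal/mol in electronic energy between the separate, relaxed molecules of the two sides at ωB97X-D/6-311+G(d,p)//B3LYP-D3(BJ)/def2-SVP in the gas phase.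

That leaves the shifts of the barrier, taken in the same order of levels. The dispersion term comes first: at B3LYP-D3(BJ)/def2-SVP, in electronic energy, the D3(BJ) dispersion term raises the barrier, counted from the reactant at its lowest located minimum, by 1.6 kcal/mol. For the exchanged basis set, in electronic energy in the gas phase, the change from B3LYP-D3(BJ)/def2-SVP to B3LYP-D3(BJ)/6-31G(d)//B3LYP-D3(BJ)/def2-SVP raises the barrier, counted from the reactant at its lowest located minimum, by 3.2 kcal/mol. And for the remaining level, in electronic energy in the gas phase, the change from B3LYP-D3(BJ)/def2-SVP to ωB97X-D/6-311+G(d,p)//B3LYP-D3(BJ)/def2-SVP raises the barrier, counted from the reactant at its lowest located minimum, by 5.4 kcal/mol.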